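What can be read off the drawings before any number is asked for? The cyano member is `N#C[C@H:5]([CH:4]=[O:9])[CH3:3]`, the methoxymethyl member is `COC[C@H:5]([CH:4]=[O:9])[CH3:3]`. In each, C5 carries the formyl carbon C4, the methyl carbon C3 and the group that varies. C5 is itself a reacting atom. C5-C4 breaks, C4-H4 breaks, C3-H3 breaks, and H3-H4 forms, with the reacting atoms in a ring of five at the transition state. For the cyano member the whole change is `N#C[C@H:5]([CH:4]=[O:9])[CH3:3]>>[O+:9]#[C-:4].N#C[CH:5]=[CH2:3].[H][H]`.

What would one expect from that alone? The forecaster reasoned that a cyano group bonded directly to C5 could conjugate with the developing double bond to C3 and should stabilise the saddle point. It also expected the cyano group to pull electron density from C5 and thereby weaken the bond to the formyl carbon in the reactant. The forecaster thought that the methoxymethyl group would offer no such conjugation through its saturated methylene. The forecaster judged the possible loss of hydridic character at the formyl hydrogen to be a secondary matter. It therefore expected the cyano member to cross the easier barrier.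

How are the energies counted? Throughout, the level is ωB97M-V/def2-TZVP//B3LYP-D3(BJ)/def2-SVP in the gas phase and the energies are given in electronic energy, unless something else is named; a barrier is counted from the minimum at the reactant end of the path. The calculation gives the effect of the exchange directly: the barrier in electronic energy above the minimum at the reactant end of the path at ωB97M-V/def2-TZVP//B3LYP-D3(BJ)/def2-SVP in the gas phase of the cyano member lies 5.9 kcal/mol below that of the methoxymethyl member. On the direction, the blind forecast that the cyano member would have the lower barrier holds: the barrier in electronic energy above the minimum at the reactant end of the path at ωB97M-V/def2-TZVP//B3LYP-D3(BJ)/def2-SVP in the gas phase for the methoxymethyl member, 79.5 kcal/mol, is higher than that for the cyano member, 73.6 kcal/mol. On the size, the blind forecast of 2.0 kcal/mol for the gap by which the cyano member would lie below the other, both barriers taken in electronic energy above the minimum at the reactant end of the path at ωB97M-V/def2-TZVP//B3LYP-D3(BJ)/def2-SVP in the gas phase, came out 3.9 kcal/mol too small.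

Where does each step end? By the calculation, the reaction energy in electronic energy between the minima at the two ends of the path at ωB97M-V/def2-TZVP//B3LYP-D3(BJ)/def2-SVP in the gas phase for the cyano member, 33.6 kcal/mol, is lower than that for the methoxymethyl member, 37.5 kcal/mol, and the transition state is late in both members.

What has to be known about the saddle points themselves? A convention comes in here: charges are IAO charges and bond orders are Wiberg bond orders in the IAO basis, at B3LYP-D3(BJ)/def2-SVP. The group stands on C5. C5-C4 is the bond to ask about at once, and the calculation gives that the share of its change in bond order that C5-C4 has made at the transition state of the methoxymethyl member, 64%, is smaller than that at the transition state of the cyano member, 70%. Within one member, C5-C4 and C3-H3 are about equally far along at the transition state of the methoxymethyl member. For the other reacting bonds the calculation finds that the two members are about the same in the share of its change in bond order that H3-H4 has made, the share of its change in bond order that C4-H4 has made, the share of its change in bond order that C3-H3 has made and the charge on H3, all at the transition state.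

Where does the charge sit? On the carbon that bears the group, the calculation gives that the charge on C5 at the transition state of the methoxymethyl member, -0.13 e, is more positive than that at the transition state of the cyano member, -0.20 e. On the formyl hydrogen, it gives that the charge on H4 at the transition state of the methoxymethyl member, 0.00 e, is more negative than that at the transition state of the cyano member, 0.04 e. On the methyl carbon, it gives that the charge on C3 at the transition state of the methoxymethyl member, -0.33 e, is more negative than that at the transition state of the cyano member, -0.28 e.

Which charge on C3 goes with which barrier in this pair?

In this pair the lower barrier in electronic energy above the minimum at the reactant end of the path at ωB97M-V/def2-TZVP//B3LYP-D3(BJ)/def2-SVP in the gas phase goes with the less negative charge on C3 at the transition state.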